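The forecaster thought the alkene essentially unactivated on first sight of the two structures. It reasoned that the ether-bearing substituent would be weakly donating and out of conjugation. Before weighing that, what exactly has to be looked at? The step as drawn is `Cl[C:7]#[N+:2][N-:9]c1ccccc1.COC[CH:8]=[CH2:5]>>COC[C@H:8]1[N:9](c2ccccc2)[N:2]=[C:7](Cl)[CH2:5]1`.

As drawn, from left to right, this step is a 1,3-dipolar cycloaddition of a nitrile imine to an alkene.

Partner A is `Cl[C:7]#[N+:2][N-:9]c1ccccc1`, which bears N2, C7 and N9, and partner B is `[CH2:5]=[CH:8]COC`, which bears C5 and C8. Which atoms have to be watched? The chlorine sits on C7 and the phenyl ring on N9, with N2 between them. C8 carries the methoxymethyl group, and C5 is the terminal methylene. C7-C5 and N9-C8 are the two bonds that must form. The product is a five-membered ring that holds both of them.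

What should all this cost in energy? The forecaster reasoned that the chlorine on C7 and the conjugation of N9 with the phenyl ring would stabilise the dipole. It expected this to raise the barrier above that of a parent nitrile imine.

What should separate the reacting atoms at the saddle point? The forecaster argued that C7 would be the more reactive terminus and that C5 would offer an unsubstituted end. In the forecaster's view the phenyl group on N9 and the methoxymethyl group on C8 would resist the approach of those two atoms. The forecaster expected C7-C5 to be the tighter contact and N9-C8 to be noticeably longer.

And where should the saddle point lie along the path? The forecaster reasoned that two pi bonds becoming two sigma bonds would make the step strongly exothermic. It concluded that the transition state should be early.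

Each of these claims can be tested, one at a time. Any energy needs a stated basis: unless something else is named, an energy here is an electronic energy at ωB97M-V/def2-TZVP on geometries from B3LYP-D3(BJ)/def2-SVP in the gas phase and a barrier is counted from the complex of the two partners.

How high is the climb, and how much does it depend on the method? Keeping the structures of the saddle point and of the minima on both sides as B3LYP-D3(BJ)/def2-SVP gave them, the barrier in electronic energy above the complex of the two partners in the gas phase is 2.7 kcal/mol at B3LYP-D3(BJ)/def2-SVP, 1.7 kcal/mol at B3LYP-D3(BJ)/6-31G(d), 3.2 kcal/mol at PBE0-D3(BJ)/def2-TZVP, 5.2 kcal/mol at ωB97X-D/def2-SVP and 5.6 kcal/mol at ωB97M-V/def2-TZVP. The blind forecast of 15.0 kcal/mol for the barrier in electronic energy above the complex of the two partners at ωB97M-V/def2-TZVP//B3LYP-D3(BJ)/def2-SVP in the gas phase turned out 9.4 kcal/mol too high.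

And how far apart do the two ends of the path lie? The step comes to a reaction energy that comes to -73.5 kcal/mol between the minima at the two ends of the path, in electronic energy at ωB97M-V/def2-TZVP//B3LYP-D3(BJ)/def2-SVP in the gas phase.

Does anything stand between the complex and the product? The path runs in two stages through a single transition state, with no minimum between them.

That leaves the geometry of the saddle point, beginning at the chlorine-bearing carbon. The optimised structure has C7-C5 at 2.41 Å at the transition state. The forecast of 2.20 Å for C7-C5 turned out 0.21 Å too short.

What of the nitrogen end? Here the structure has N9-C8 at 2.65 Å, and the forecast of 2.50 Å for N9-C8 turned out 0.15 Å too short, which counts as a hit.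

A distance needs a reference, and the product supplies one, with C7-C5 at 1.51 Å at the product end of the path and N9-C8 at 1.48 Å.

Distances alone leave open how much bonding is present, so a second measure is needed. The charges are IAO charges and the bond orders are of Wiberg's kind, in the IAO basis, at B3LYP-D3(BJ)/def2-SVP. At the saddle point the calculation has C7-C5 with a bond order of 0.19 at the transition state and N9-C8 with a bond order of 0.13.

Has charge crossed between the molecules by then? Partner A has taken up 0.03 e of charge at the transition state, and partner B has given up 0.03 e of charge at the transition state.

How far along are the new bonds, measured against their whole change? C7-C5 stands at 18% of its change in bond order at the transition state, and N9-C8 stands at 12% of its change in bond order. The two forming bonds have made 15% of their change in bond order on average. The blind forecast that the transition state would be early holds: the saddle point is early.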